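Begin with what was on the forecaster's desk: the structures and nothing more, with no energy, no length and no charge from any calculation. The reaction as drawn is `Br[C:9]([CH:3]=[CH2:1])=[CH2:5].C/[N:7]=[CH:4]/c1cc(F)cc(F)c1>>C[N:7]1[CH2:1][CH:3]=[C:9](Br)[CH2:5][C@@H:4]1c1cc(F)cc(F)c1`. As drawn, from left to right, this step is a hetero-Diels-Alder reaction of a diene with a heterodienophile. Partner A is `[CH2:1]=[CH:3][C:9](=[CH2:5])Br`, which bears C1, C3, C5 and C9, and partner B is `C/[N:7]=[CH:4]/c1cc(F)cc(F)c1`, which bears C4 and N7.

Read off the drawing, C5-C4 and C1-N7 are the two bonds that form, and they close a ring of six atoms: N7, C1, C3, C9, C5 and C4. The bromine stays on C9, the difluorinated aryl ring on C4 and the methyl group on N7. In the product C9-C3 is drawn double, while C5-C9, C3-C1 and C4-N7 are drawn single.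

Three things have to be known: how the two ends of the ring close, what the climb costs, and where along the path the saddle point stands. The forecaster reasoned that the ends of partner A would be nucleophilic. It reasoned that C4, with its electron-pulling aryl ring, would be the electrophilic end and that N7 would be the less electrophilic end. It concluded that C5-C4 should be clearly more advanced than C1-N7 at the transition state. For the climb, the forecaster argued that partner B should be an unactivated, neutral partner. It thought that the ring on C4 would have to be partly decoupled and that partner A would bring no strong donor. It pictured both bonds still long at the transition state and partner A only modestly distorted. It concluded that the transition state should be central.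

How long is a finished C5-C4 bond, and how much of that distance is still open at the saddle point? The computed path ends with C5-C4 measuring 1.54 Å at the product end of the path, and the optimised transition state has C5-C4 measuring 2.67 Å at the transition state. The forecast of 2.20 Å for C5-C4 was 0.47 Å too short.

The same question goes to the carbon-nitrogen bond that forms. Here the calculation has C1-N7 measuring 1.46 Å at the product end of the path and C1-N7 measuring 1.85 Å at the transition state. The forecast of 2.45 Å for C1-N7 was 0.60 Å too long.

What does reaching that structure cost? Here the level is ωB97M-V/def2-TZVP//B3LYP-D3(BJ)/def2-SVP in the gas phase, energies are told in electronic energy and a barrier is measured from the separated molecules, save where something else is named. The climb can be split into what each partner pays to change shape and what the two distorted partners give back to each other. The 19.7 kcal/mol of electronic energy to distort partner A, the 5.1 kcal/mol of electronic energy to distort partner B and the electronic interaction energy of -10.8 kcal/mol between them add up to the barrier of 14.0 kcal/mol in electronic energy above the separated molecules at B3LYP-D3(BJ)/def2-SVP in the gas phase. The height to judge is a 20.8 kcal/mol barrier at ωB97M-V/def2-TZVP//B3LYP-D3(BJ)/def2-SVP in the gas phase, in electronic energy, above the separated molecules. The blind forecast of 27.0 kcal/mol for the barrier in electronic energy above the separated molecules at ωB97M-V/def2-TZVP//B3LYP-D3(BJ)/def2-SVP in the gas phase was 6.2 kcal/mol too high. Between the two ends of the step, the calculation places a reaction energy of -33.9 kcal/mol at ωB97M-V/def2-TZVP//B3LYP-D3(BJ)/def2-SVP in the gas phase, in electronic energy, between the separate, relaxed molecules of the two sides.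

One question remains: how far have the bonds come at the saddle point, and has charge moved between the partners? By bond order is meant the Wiberg bond order in the IAO basis, by charge the IAO charge, at B3LYP-D3(BJ)/def2-SVP. Charge comes first: partner A has taken up 0.05 e of charge at the transition state, and partner B has given up 0.05 e of charge at the transition state. The two forming bonds show a C5-C4 bond order of 0.18 at the transition state and a C1-N7 bond order of 0.53. Put on a scale from reactant to product, C5-C4 has made 19% of its change in bond order, and C1-N7 has made 53% of its change in bond order. The blind forecast that C5-C4 would be clearly more advanced than C1-N7 does not hold: C1-N7 is ahead. On average the two forming bonds stand at 36% of their change in bond order. On the position of the saddle point, the blind forecast that the transition state would be central does not hold: the transition state is early.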